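Start with what the drawing alone can tell: `c1ccc([C:2]#[N+:8][CH2-:4])cc1.c1ccc([C:1]#[CH:6])nc1>>c1ccc([C:2]2=[N:8][CH2:4][C:1](c3ccccn3)=[CH:6]2)cc1`. In the first molecule a phenyl ring sits on C2, N8 stands between C2 and C4, and C4 is a bare methylene end with the formal negative charge. In the second a pyridine ring sits on C1, joined through the ring carbon next to its nitrogen, while C6 carries only its hydrogen. Two bonds form, C2-C6 and C4-C1. The product holds a five-membered ring with one nitrogen in it.

The step drawn here, read from left to right, is a 1,3-dipolar cycloaddition of a nitrile ylide to an alkyne.

What could anyone infer from this before seeing a number? The forecaster reasoned that C4 holds a high-lying occupied orbital and that the pyridine ring makes the alkyne electron-poor. That pairing should ease the step. The forecaster expected C4 to favour the terminal carbon C6, so this path should sit above the best one. The phenyl group on C2 was thought to stabilise the dipole and slow the step. For the overall energy, the forecaster reasoned that two pi bonds are traded for two sigma bonds. It thought that the phenyl ring would stay conjugated with the imine and the pyridine ring with the new alkene. It expected the delocalisation lost in the ylide to be repaid.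

A barrier is a bare figure until its terms are fixed. Those terms come first: unless the sentence names something else, read every energy as electronic energy at ωB97M-V/def2-TZVP on geometries from B3LYP-D3(BJ)/def2-SVP in the gas phase and every barrier as measured from the separated molecules. On that footing the calculation arrives at a 6.1 kcal/mol barrier above the separated molecules, in electronic energy at ωB97M-V/def2-TZVP//B3LYP-D3(BJ)/def2-SVP in the gas phase. The blind forecast of 12.0 kcal/mol for the barrier in electronic energy above the separated molecules at ωB97M-V/def2-TZVP//B3LYP-D3(BJ)/def2-SVP in the gas phase proved 5.9 kcal/mol too high.

But what does that figure start from, and what changes with another start? The two partners also form a complex, a minimum at the reactant end of the path. The same saddle point stands at a 10.9 kcal/mol barrier above the complex of the two partners, in electronic energy at ωB97M-V/def2-TZVP//B3LYP-D3(BJ)/def2-SVP in the gas phase. How far apart do the two zeros lie? Counted from the complex of the two partners the barrier in electronic energy at B3LYP-D3(BJ)/def2-SVP in the gas phase is 6.8 kcal/mol higher than counted from the separated molecules. One caution: in a basis of this size each partner borrows the other's basis functions once the two are close, which lowers the complex and the transition state by a few kcal/mol against the separated molecules (basis-set superposition).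

A sceptic asks next what the method contributes. What happens when the geometries stay fixed and only the energy evaluation is exchanged? On the geometries optimised at B3LYP-D3(BJ)/def2-SVP, the saddle point's and those of the minima on both sides, the barrier in electronic energy above the separated molecules in the gas phase comes to 2.1 kcal/mol at B3LYP-D3(BJ)/def2-SVP, 7.4 kcal/mol at B3LYP/6-31G(d), 4.0 kcal/mol at B3LYP-D3(BJ)/def2-TZVP, 3.9 kcal/mol at M06-2X/6-31G(d) and 6.1 kcal/mol at ωB97M-V/def2-TZVP. Taken one comparison at a time, going from B3LYP-D3(BJ)/def2-SVP to B3LYP/6-31G(d)//B3LYP-D3(BJ)/def2-SVP, in electronic energy in the gas phase, raises the barrier, counted from the separated molecules, by 5.3 kcal/mol. Likewise, going from B3LYP-D3(BJ)/def2-SVP to B3LYP-D3(BJ)/def2-TZVP//B3LYP-D3(BJ)/def2-SVP, in electronic energy in the gas phase, raises the barrier, counted from the separated molecules, by 1.9 kcal/mol. In the same way, going from B3LYP-D3(BJ)/def2-SVP to M06-2X/6-31G(d)//B3LYP-D3(BJ)/def2-SVP, in electronic energy in the gas phase, raises the barrier, counted from the separated molecules, by 1.8 kcal/mol.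

Where does the step lead once the ring has closed? The calculation finds a reaction energy of -100.2 kcal/mol between the separate, relaxed molecules of the two sides, in electronic energy at ωB97M-V/def2-TZVP//B3LYP-D3(BJ)/def2-SVP in the gas phase. The blind forecast of -62.0 kcal/mol for the reaction energy in electronic energy between the separate, relaxed molecules of the two sides at ωB97M-V/def2-TZVP//B3LYP-D3(BJ)/def2-SVP in the gas phase proved 38.2 kcal/mol too high. The path itself spans a reaction energy of -95.5 kcal/mol between the minima at the two ends of the path, in electronic energy at ωB97M-V/def2-TZVP//B3LYP-D3(BJ)/def2-SVP in the gas phase. Beside it stands a reaction energy of -91.4 kcal/mol between the minima at the two ends of the path, in electronic energy at B3LYP-D3(BJ)/def2-SVP in the gas phase.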